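`CO[C:6]1=[N:4][C@H:2](C2OCCO2)[CH2:1]1`

Before any energy, look at the ring you are given. It has four atoms: C1, C2, N4 and C6. C6 carries a methoxy group and stands in a double bond to N4. C2 carries one hydrogen and a five-membered ring with two oxygens. C1 is a methylene between C2 and C6. Now here is the step as drawn: `CO[C:6]1=[N:4][C@H:2](C2OCCO2)[CH2:1]1>>CO[C:6](/[N:4]=[CH:2]/C1OCCO1)=[CH2:1]`.

The step drawn here, read from left to right, is a four-electron ring opening of a 1-azetine.

Read the bonds across the arrow. C1-C2 breaks. C1-C6 rises to a double bond. N4-C2 rises to a double bond. C6-N4 drops to a single bond. The methoxy group stays on C6, and the five-membered ring stays on C2, in an open chain.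

So what do you want to know? How high is the barrier? From which point do you count it? Does the figure stay put when the level changes, or when a continuum surrounds the molecule? And where does the step lead?

First the ground rules: barriers are counted from the reactant at its lowest located minimum; unless something else is named they are given in electronic energy, in the gas phase, at ωB97M-V/def2-TZVP//B3LYP-D3(BJ)/def2-SVP. For this saddle point the calculation gives a barrier in electronic energy above the reactant at its lowest located minimum at ωB97M-V/def2-TZVP//B3LYP-D3(BJ)/def2-SVP in the gas phase that comes to 41.4 kcal/mol.

Where else can you start the count? The path itself begins at a minimum, and that minimum is a starting point of its own. From there you have a barrier in electronic energy above the minimum at the reactant end of the path at ωB97M-V/def2-TZVP//B3LYP-D3(BJ)/def2-SVP in the gas phase that comes to 40.9 kcal/mol.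

What happens if you keep the structures and change the level? On the geometries optimised at B3LYP-D3(BJ)/def2-SVP, the saddle point's and those of the minima on both sides, the barrier in electronic energy above the reactant at its lowest located minimum in the gas phase comes to 38.1 kcal/mol at B3LYP-D3(BJ)/def2-SVP, 38.4 kcal/mol at B3LYP-D3(BJ)/6-31G(d), 41.9 kcal/mol at PBE0-D3(BJ)/def2-SVP, 42.6 kcal/mol at ωB97X-D/6-311+G(d,p) and 41.4 kcal/mol at ωB97M-V/def2-TZVP.

Now take the shifts one at a time. To begin with, going from B3LYP-D3(BJ)/def2-SVP to B3LYP-D3(BJ)/6-31G(d)//B3LYP-D3(BJ)/def2-SVP, in electronic energy in the gas phase, moves the barrier, counted from the reactant at its lowest located minimum, by 0.3 kcal/mol, which counts as about the same. Next, going from B3LYP-D3(BJ)/def2-SVP to PBE0-D3(BJ)/def2-SVP//B3LYP-D3(BJ)/def2-SVP, in electronic energy in the gas phase, raises the barrier, counted from the reactant at its lowest located minimum, by 3.8 kcal/mol. The third comparison is this one: going from B3LYP-D3(BJ)/def2-SVP to ωB97X-D/6-311+G(d,p)//B3LYP-D3(BJ)/def2-SVP, in electronic energy in the gas phase, raises the barrier, counted from the reactant at its lowest located minimum, by 4.5 kcal/mol.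

And the surroundings? You have four continuum treatments to walk through. In the first, going from the gas phase to a conductor-like polarizable continuum model of acetonitrile at B3LYP-D3(BJ)/def2-SVP, in electronic energy, moves the barrier, counted from the reactant at its lowest located minimum, by 0.0 kcal/mol, which counts as about the same. In the second, going from the gas phase to the SMD (solvation model based on density) continuum model of acetonitrile at B3LYP-D3(BJ)/def2-SVP, in electronic energy, moves the barrier, counted from the reactant at its lowest located minimum, by 0.9 kcal/mol, which counts as about the same. Turn to the third, where going from the gas phase to a conductor-like polarizable continuum model of toluene at B3LYP-D3(BJ)/def2-SVP, in electronic energy, moves the barrier, counted from the reactant at its lowest located minimum, by 0.0 kcal/mol, which counts as about the same. In the fourth, going from the gas phase to the SMD (solvation model based on density) continuum model of toluene at B3LYP-D3(BJ)/def2-SVP, in electronic energy, moves the barrier, counted from the reactant at its lowest located minimum, by 0.9 kcal/mol, which counts as about the same.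

Now go to the other end of the path, the open chain. The ring opening has a 6.5 kcal/mol reaction energy in electronic energy between the minima at the two ends of the path at B3LYP-D3(BJ)/def2-SVP in the gas phase. It also has an 11.0 kcal/mol reaction energy in electronic energy between the minima at the two ends of the path at ωB97M-V/def2-TZVP//B3LYP-D3(BJ)/def2-SVP in the gas phase.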